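Groups first, as drawn in `N#Cc1ccc([S@:5](=O)[O:4][CH2:3][CH:1]=[CH2:2])cc1>>N#Cc1ccc([S@@:5](=O)([CH2:2][CH:1]=[CH2:3])=[O:4])cc1`: S5 carries a benzene ring with a cyano group para to it, an unlabelled oxygen on a double bond, and O4 on a single bond, and O4 holds the methylene carbon C3. Next to C3 stands C1, an alkene carbon double-bonded to the terminal methylene C2. The step drawn here, read from left to right, is a [2,3] rearrangement of an allyl sulfinate to an allyl sulfone. On the left, then, sulfur has three neighbours: the ring carbon, the unlabelled oxygen and O4. The right-hand molecule has four around sulfur: the ring carbon, the two oxygens and C2. New on the product side is C2-S5, which joins sulfur to the carbon that was the terminal methylene of the reactant. Gone is C3-O4, and C3 ends up as the terminal methylene of the product, with C1 as its only carbon neighbour. C1-C3 rises to a double bond, and C2-C1 drops to a single bond. O4-S5 rises to a double bond, with sulfur as the sole neighbour of O4. At the transition state S5, O4, C3, C1 and C2 form a ring of five atoms. Both levels are run on one set of geometries, from B3LYP-D3(BJ)/def2-SVP; reaction energies are differences between the reactant and the product, each at its lowest located minimum; the comparison is of electronic energies in the gas phase. For this step the calculation gives a reaction energy of 3.9 kcal/mol at B3LYP-D3(BJ)/def2-SVP and of -10.7 kcal/mol at ωB97M-V/def2-TZVP; the shift is -14.6 kcal/mol; the reaction energy's sign turns between the two levels. Among the 97 steps counted for this class, the shift has its median at -14.6 kcal/mol; -15.5 kcal/mol to -13.5 kcal/mol holds eight of ten; among those counted, this step lies inside that span. For a further step of this class, the class's rule gives its reaction energy at ωB97M-V/def2-TZVP as the one at B3LYP-D3(BJ)/def2-SVP less 14.6 kcal/mol, usually to within 1.1 kcal/mol, as far as that span reaches from the median; what the margin covers is the shift's spread among the counted steps, not the error of either level. Worked on this step, 3.9 kcal/mol less 14.6 kcal/mol makes -10.7 kcal/mol: the value at ωB97M-V/def2-TZVP, to the tenth.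

How often such an estimate holds was counted on some computed cases of the class; for further cases it may hold less often.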